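The question is how high the barrier of `C[N:5]1C[CH:3]1C.O=[C:7]=[O:6]>>C[N:5]1C[CH:3](C)[O:6][C:7]1=O` stands and what its transition state looks like.

At first sight of these structures the forecaster thought that the nitrogen would drive the chemistry. It reasoned that N5 was the only real nucleophile present and that C7 was the only real electrophile.

As drawn, N5 and C3 are neighbours in a three-membered ring, and each of them carries a methyl group. The third ring atom is a methylene carbon, which stays bonded to both N5 and C3. In the product these three atoms belong to a five-membered ring that also holds O6 and C7. The second oxygen of carbon dioxide stays on C7 as a carbonyl oxygen. Two bonds form, N5-C7 and C3-O6, while C3-N5 breaks and C7-O6 drops to a single bond.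

From the role of the nitrogen, N5-C7 should already be a lengthened single bond at the transition state. The forecaster reasoned that C3-O6 would still be long there because it could form only as the ring opened and charge built up at C3. It expected charge to separate along the way with no acid or base to help either partner. The forecaster reasoned that the barrier would have to pay for a neutral molecule attacking a very weak electrophile while a ring bond broke in the same step. The forecaster concluded that the transition state would be late because N5-C7 would be largely made and the ring bond would have to be substantially broken before O6 could reach C3.

Now to the calculation. Partner A is `O=[C:7]=[O:6]`, which bears O6 and C7, and partner B is `C[CH:3]1C[N:5]1C`, which bears C3 and N5. Along the path the bonds change in one stage.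

How far apart are the reacting atoms at the saddle point? The optimised product end of the path has an N5-C7 distance of 1.38 Å at the product end of the path, and the saddle point of the step has an N5-C7 distance of 1.51 Å at the transition state. The forecast of 1.60 Å for N5-C7 was 0.09 Å too long, which counts as a hit. Across the oxygen side of the new ring, the same two points of the path carry a C3-O6 distance of 1.44 Å at the product end of the path and a C3-O6 distance of 2.42 Å at the transition state. For this bond, the forecast of 2.10 Å for C3-O6 was 0.32 Å too short. The ring bond that breaks has a C3-N5 distance of 1.46 Å at the reactant end of the path and a C3-N5 distance of 2.08 Å at the transition state.

How much bonding sits in these distances? For the answer, by bond order is meant the Wiberg bond order in the IAO basis, by charge the IAO charge, at B3LYP-D3(BJ)/def2-SVP. The two new bonds carry an N5-C7 bond order of 0.83 at the transition state and a C3-O6 bond order of 0.18. The bonds of the old framework show a C3-N5 bond order of 0.40 and a C7-O6 bond order of 1.44.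

How far has each bond come on its way from one end of the path to the other? N5-C7 stands at 72% of its change in bond order, and C3-O6 stands at 19% of its change in bond order. For the ring bond, C3-N5 stands at 58% of its change in bond order. On average the three forming and breaking bonds stand at 50% of their change in bond order, with a synchronicity of 0.69 at the transition state. On the look of the saddle point, the blind forecast that the transition state would be late does not hold: the saddle point is central. Along the path C3-O6 lags behind N5-C7, and along the path C3-O6 lags behind C3-N5.

Which partner gives charge to which? Partner A has taken up 0.53 e of charge at the transition state, and partner B has given up 0.53 e of charge at the transition state. Turning to the orbitals, the calculation places the HOMO of partner B at -6.0 eV at B3LYP-D3(BJ)/def2-SVP and the LUMO of partner A at 0.8 eV at B3LYP-D3(BJ)/def2-SVP. The gap from the HOMO of partner B to the LUMO of partner A at B3LYP-D3(BJ)/def2-SVP, 6.9 eV, is smaller than the gap from the HOMO of partner A to the LUMO of partner B at B3LYP-D3(BJ)/def2-SVP, 11.7 eV.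

What remains is the energy of the step. For these numbers, unless something else is named, an energy here is an electronic energy at ωB97M-V/def2-TZVP on geometries from B3LYP-D3(BJ)/def2-SVP in the gas phase, and a barrier is counted from the complex of the two partners. Both partners must change shape to reach the saddle point, and each pays for it. The electronic distortion energy of partner B at B3LYP-D3(BJ)/def2-SVP in the gas phase, 52.2 kcal/mol, is larger than that of partner A, 43.8 kcal/mol. Opposite these costs stands an electronic interaction energy of -55.6 kcal/mol between the two distorted partners at the transition state at B3LYP-D3(BJ)/def2-SVP in the gas phase. The step as a whole comes with a reaction energy in electronic energy between the minima at the two ends of the path at ωB97M-V/def2-TZVP//B3LYP-D3(BJ)/def2-SVP in the gas phase that comes to -23.1 kcal/mol.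

How high is the climb itself? With the saddle point and the minima on both sides kept as optimised at B3LYP-D3(BJ)/def2-SVP, the barrier in electronic energy above the complex of the two partners in the gas phase comes to 45.6 kcal/mol at B3LYP-D3(BJ)/def2-SVP, 53.6 kcal/mol at M06-2X/def2-TZVP and 50.4 kcal/mol at ωB97M-V/def2-TZVP. The blind forecast of 38.0 kcal/mol for the barrier in electronic energy above the complex of the two partners at ωB97M-V/def2-TZVP//B3LYP-D3(BJ)/def2-SVP in the gas phase was 12.4 kcal/mol too low.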